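Notes on one fragmentation step, reactant `C[CH:3]([C:7](=[O:9])O)[CH:5]([OH:8])NN`. Reading the drawing: C3 carries a methyl group, the carboxylic acid carbon C7 and the carbon C5. C5 carries the hydrazinyl group and the hydroxyl oxygen O8, which holds H8. O9 is the carbonyl oxygen of the acid group on C7. Counting H8, O8, C5, C3, C7 and O9 gives the ring of six reacting atoms at the transition state.

What has to change between reactant and products: O9-H8 forms, H8-O8 breaks, C3-C5 breaks. In the drawn products C5-O8 rises to a double bond, C7-C3 rises to a double bond, and C7-O9 drops to a single bond. That leaves two molecules, `CC=C(O)O` and `NNC=O`.

Now what one would expect from the drawings alone. The forecaster reasoned that the ene-diol fragment is a costly tautomer and should push the barrier up. It reasoned that the nitrogen lone pair next to C5 would feed electron density into C5 as C3-C5 weakens, so that the barrier should sit below that of a plain fragmentation of this type. For the geometry, the forecaster pictured the proton sitting between the two oxygens in a ready-made arrangement, and it expected the proton slightly beyond the middle. The forecaster argued that carbon-carbon cleavage would make O9 a stronger base. It expected C3-C5 to be stretched enough to count as the bond further along at the saddle point, with O9-H8 the one less advanced.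

The energies are electronic energies at B3LYP-D3/TZVP in the gas phase, each side as the set optimised it, each molecule on its own: the energies and the saddle point come from the RGD1 data set, which assigned the saddle point to this reaction with a trained classifier and reports no path followed from it at a DFT level. Ours are the bond orders (Wiberg, IAO basis) and the IAO charges, at B3LYP-D3(BJ)/def2-SVP on the set's geometries.

How long are the three forming and breaking bonds? The optimised saddle point has O9-H8 at 1.35 Å and H8-O8 at 1.10 Å and C3-C5 at 2.36 Å at the transition state. The proton is thus still nearer O8 than O9, so the guess that it would sit slightly beyond the middle does not hold. On the new oxygen-hydrogen contact: the forecast of 1.20 Å for O9-H8 is 0.15 Å shorter than the calculated value and counts as a hit. For the breaking carbon-carbon bond, the forecast of 2.15 Å for C3-C5 is 0.21 Å shorter than the calculated value.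

How far has each come? In bond orders the saddle point shows C3-C5 with a bond order of 0.29 and O9-H8 with a bond order of 0.31. The forecast that C3-C5 would be further along than O9-H8 at the transition state holds: at the transition state, C3-C5 is further along than O9-H8; by the shares of their change, 69% for C3-C5 and 32% for O9-H8. The two halves of the proton transfer can be set side by side: O9-H8 and H8-O8 are about equally far along at the transition state. As an overall measure, on average the three forming and breaking bonds stand at 44% of their change in bond order at the transition state, and this is a central transition state.

The bonds that only change order are worth a look too: the calculation finds C5-O8 with a bond order of 1.28 at the transition state, C7-C3 with a bond order of 1.38 and C7-O9 with a bond order of 1.35.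

How high is the climb? The computed result is a barrier above the reactant that comes to 29.2 kcal/mol. As to that height, the blind forecast of 33.0 kcal/mol for the barrier lies 3.8 kcal/mol over the calculated value. Comparing the two sides yields a reaction energy of 21.4 kcal/mol. For the way back, that leaves a reverse barrier of 7.8 kcal/mol above the separate products.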